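`N#C[C:8]([CH:6]=[CH2:4])=[CH2:9].c1csc([CH:3]=[O:2])c1>>N#C[C:8]1=[CH:6][CH2:4][C@H:3](c2cccs2)[O:2][CH2:9]1`

`C[C:8]([CH:6]=[CH2:4])=[CH2:9].c1csc([CH:3]=[O:2])c1>>C[C:8]1=[CH:6][CH2:4][C@H:3](c2cccs2)[O:2][CH2:9]1`

Read from left to right, both reactions drawn here are of one class: each is a hetero-Diels-Alder reaction of a diene with a heterodienophile.

The one change between the two structures is the group on C8: the cyano member carries a cyano group there, and the methyl member carries a methyl group. Everything else in the two drawings is shared. The diene is a chain of four carbons, running C4, C6, C8, C9, with a methylene end at C4 and another at C9. Its partner in both reactions is one aldehyde, a thiophene ring bearing a formyl group whose carbon is C3 and whose oxygen is O2. Two bonds form: C4-C3 and C9-O2. No bond breaks outright. C3-O2 drops to a single bond, as do C4-C6 and C8-C9, and C6-C8 rises to a double bond. C8 takes on no new neighbour, which places the changed group on an atom that gains no new bond. That atom stands next to C9, which gains the bond to O2. The products are six-membered rings of one oxygen and five carbons, closed through O2, C3, C4, C6, C8 and C9. The thiophene ring hangs on C3, drawn as a stereocentre.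

Electronic energy and the gas phase apply to every barrier here; the two barriers have the same kind of zero: the separated molecules; a gap is called only where it is larger than 1.0 kcal/mol; the energies at both levels rest on the geometries optimised at B3LYP-D3(BJ)/def2-SVP.

At B3LYP-D3(BJ)/def2-SVP the barrier is 20.8 kcal/mol for the cyano member and 24.0 kcal/mol for the methyl member; the gap is 3.2 kcal/mol, and the lower barrier is the cyano member's.

At B3LYP-D3(BJ)/def2-TZVP, the cyano member has a barrier of 24.7 kcal/mol and the methyl member one of 28.1 kcal/mol; between the two lies a gap of 3.4 kcal/mol, the cyano member being the lower.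

From B3LYP-D3(BJ)/def2-SVP to B3LYP-D3(BJ)/def2-TZVP the cyano member's barrier moves by +3.9 kcal/mol and the methyl member's by +4.1 kcal/mol; with its sign, as the methyl member's barrier less the cyano member's, the gap reads +3.2 kcal/mol and then +3.4 kcal/mol: a move of 0.2 kcal/mol.

Over 509 counted pairs, made of 516 reactions of this class, a barrier's move has a median size of 3.8 kcal/mol, a gap's move one of 0.3 kcal/mol, and eight of ten gaps move by no more than 0.9 kcal/mol; where the gap is called at B3LYP-D3(BJ)/def2-SVP, in 357 pairs, the order holds at B3LYP-D3(BJ)/def2-TZVP in 334, turns in 1 and is too close to call in 22; the count takes in this pair too.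

For a further pair of this class, the gap at B3LYP-D3(BJ)/def2-TZVP is estimated as the gap at B3LYP-D3(BJ)/def2-SVP, plus or minus 0.9 kcal/mol in eight cases of ten; the barriers themselves move at least twice as far: 3.8 kcal/mol in the median against 0.3 kcal/mol; how true either level is lies outside these numbers.

This pair's own move of the gap, 0.2 kcal/mol, lies within the 0.9 kcal/mol that covers eight cases of ten; and the order stands: the lower barrier is the cyano member's at B3LYP-D3(BJ)/def2-SVP and at B3LYP-D3(BJ)/def2-TZVP.

How often such an estimate holds was counted on some computed cases of the class; for further cases it may hold less often.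

The members are compared by their exo transition states, and the endo ones are left out.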